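Drawn in full, the first reaction is `C[CH:5]=[CH2:3].NC(=O)C[CH:10]=O>>C[CH:5]([C:10](=O)CC(N)=O)[CH3:3]` and the second reaction is `O[CH:9]=[O:6].C[CH:12]1C[NH:1]1>>C[CH:12]1C[NH:1][CH:9](O)[O:6]1`. When propene takes up an aldehyde across its double bond and methylaziridine takes up formic acid across its carbonyl group, which of the two has the higher barrier in electronic energy, which in free energy, and by how much does the gap between them change from the one kind of energy to the other?

The first reaction starts from an alkene and an aldehyde. The alkene is propene, `C[CH:5]=[CH2:3]`: its double bond joins C5, the carbon that bears the methyl group, to C3, the terminal methylene carbon. The aldehyde, `NC(=O)C[CH:10]=O`, has a chain of three carbons. C10 is the aldehyde carbon, with its oxygen and its hydrogen H10, and a methylene group links C10 to the carbon of a primary amide group. The drawing moves H10 from one carbon to another: C10-H10 breaks and C3-H10 forms. C5-C10 forms as well, a new carbon-carbon bond between the alkene and the aldehyde carbon, and C5-C3 drops to a single bond. Counting atom by atom shows where everything ends up. C3 carries two hydrogens in propene and three in the product, which makes it a methyl group. C5 keeps its own hydrogen and its methyl group, and it now bears C10 too. C10 keeps its oxygen and the methylene group, with C5 in the place of H10. The product, `CC(C)C(=O)CC(N)=O`, is therefore a ketone with a branched end: a carbon with two methyl groups sits on one side of the carbonyl group, and the methylene group and the amide group sit on the other. The amide group keeps all its bonds.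

The second reaction starts from a carboxylic acid and a three-membered ring. The acid is formic acid, `O[CH:9]=[O:6]`: C9 bears a hydroxyl group, a hydrogen and the carbonyl oxygen O6. The ring is methylaziridine, `C[CH:12]1C[NH:1]1`, made up of the nitrogen N1, a methylene carbon and C12, the carbon that bears the methyl group. N1-C9 forms, linking the ring nitrogen to the acid carbon. C12-O6 forms, linking the carbonyl oxygen to the ring carbon with the methyl group. C12-N1 breaks, which opens the three-membered ring, and C9-O6 drops to a single bond. Again the atoms can be counted through. N1 keeps its hydrogen and the methylene carbon, and it bears C9 in the place of C12. C12 keeps its hydrogen, its methyl group and the methylene carbon, and it bears O6 in the place of N1. C9 keeps its hydroxyl group and its hydrogen. The product, `C[CH:12]1C[NH:1][CH:9](O)[O:6]1`, holds a ring of five atoms: C12, the methylene carbon, N1, C9 and O6.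

The two drawings share their bookkeeping: two bonds form, one breaks, and one double bond drops to a single bond. They part in the atoms involved, which are carbon and hydrogen in the addition to propene and carbon, nitrogen and oxygen in the opening of the aziridine. The double bond given up is a carbon-carbon bond in propene and a carbon-oxygen bond in formic acid. A ring opens and a new ring closes in the second drawing, whereas the first drawing has a chain on both sides. Set side by side, one or more of the bonds that form or break in the first reaction end at a hydrogen atom, in the second reaction none does; both start from two molecules and end as one; the two are paired because their electronic barriers lie within 5.0 kcal/mol, their heavy atoms within three, they share no molecule and are not of one class.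

In each reaction the reacting atoms form a ring of four atoms at the transition state. In the addition to propene that ring is built from C3, H10, C10 and C5. In the opening of the aziridine it is built from N1, C9, O6 and C12.

Each barrier is counted from the separated molecules; all stand at ωB97M-V/def2-TZVP on geometries from B3LYP-D3(BJ)/def2-SVP in the gas phase. Temperature 298.15 K; zero-point and thermal terms from a frequency calculation at B3LYP-D3(BJ)/def2-SVP. The first reaction's barrier in kcal/mol: electronic energy 47.6; with zero-point energy 48.3; enthalpy 47.3; free energy (harmonic, 1 atm) 61.2; free energy (low modes after Grimme, 1 M) 59.4. The barrier of the second reaction, kind by kind, in kcal/mol: 52.3 (electronic energy), 52.0 (with zero-point energy), 51.6 (enthalpy), 63.4 (free energy, harmonic, 1 atm), 61.9 (free energy, low modes after Grimme, 1 M). At 298.15 K a move of the standard state from 1 atm to 1 M takes 1.9 kcal/mol (RT ln 24.46) off both free-energy barriers: two molecules become one saddle point in each reaction. The low modes' treatment after Grimme moves the first reaction's barrier by +0.1 and the second's by +0.4 kcal/mol in the last step, apart from the standard state.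

In electronic energy the second reaction's barrier is the higher by 4.7 kcal/mol, in free energy (low modes after Grimme, 1 M) by 2.5 kcal/mol: the gap has shrunk by 2.2 kcal/mol. Zero-point energy changes the first reaction's barrier less the second's by +1.0, the step to enthalpy by -0.6, the step to free energy by +2.1 and the last step by -0.3 kcal/mol; a plus raises the first reaction's barrier against the second's. The largest of the four parts is that of the step to free energy; in 42 of every 100 pairs of this kind (a hydrogen at the changing bonds in one reaction alone; both from two molecules to one) chosen as this one is, computed alike, in which one step leads at all, the same step leads; the parts of the step to free energy and of the step to enthalpy have opposite signs. Going from enthalpy to free energy (harmonic, 1 atm) moves the first reaction's barrier by +13.9 and the second reaction's by +11.8 kcal/mol: the first reaction's step is the higher by 2.1 kcal/mol. Of the first reaction's step of +13.9 kcal/mol from enthalpy to free energy (harmonic, 1 atm), translation gives +10.7, rotation +5.8, the vibrations -2.6 kcal/mol. The second reaction's step from enthalpy to free energy (harmonic, 1 atm), +11.8 kcal/mol, by its parts: +10.6 from translation, +5.2 from rotation, -4.0 kcal/mol from vibrations. The gap between the two steps comes from the vibrations, 1.4 kcal/mol, and, the same way, from the motion of whole molecules (translation and rotation), 0.7 kcal/mol; the larger of the two differences comes from the vibrations in 17 of 100 pairs of this kind in which this step leads. In 67 of 100 pairs of this kind the zero-point step is the lower where a hydrogen is among the atoms whose bonds form or break; in this pair it is the other way round; here every pair of the kind is counted, whichever step leads, and only the two zero-point steps are compared.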